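How does the step `C/[N:3]=[C:5](\c1cccc(Cl)c1)[O:1][C:7](C)=O>>C[N:3]([C:5](c1cccc(Cl)c1)=[O:1])[C:7](C)=O` run, which bonds change in it, and how high is its barrier?

N3-C7 has to be made and O1-C7 has to be broken, and those are the two bonds to keep in view. As drawn, from left to right, this step is a Mumm rearrangement.

Let us read the reactant atom by atom. The central carbon, C5, has three partners: a phenyl ring with a chlorine in the meta position, O1 by a single bond, and N3 by a double bond. N3 has two bonded neighbours, C5 and the carbon of a methyl group. Across the C5-N3 double bond, the drawing puts that methyl group on the side of the aryl ring, opposite O1. O1 links C5 to C7, and C7 is the carbonyl carbon of an acetyl group: it bears a methyl group and a doubly bonded oxygen, and it keeps both on each side of the reaction.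

Count the atoms and you find that reactant and product are isomers, so this is one molecule reorganising, with no partner. Apart from the aryl ring, neither structure has a ring as drawn. The acetyl group has to pass from O1 to N3. C7 is the atom that changes partner: O1-C7 breaks and N3-C7 forms. At C5, the bond C5-O1 rises to a double bond and C5-N3 drops to a single bond, while the aryl ring stays on C5. The product is an imide: N3 now bears three carbons, namely the methyl carbon, C5 and C7, and O1 is a carbonyl oxygen on C5.

Electronic energies in the gas phase, barriers from the reactant at its lowest located minimum; both levels on geometries from B3LYP-D3(BJ)/def2-SVP. This step's barrier reads 17.0 kcal/mol at B3LYP/def2-SVP and 17.4 kcal/mol at B3LYP-D3(BJ)/def2-SVP, a move by +0.4 kcal/mol. In its class, 96 steps computed alike, the same change comes to -0.9 kcal/mol in the median and to between -1.9 kcal/mol and +0.3 kcal/mol in eight of ten: this step lies over the upper end of that span. Add the class's median to a barrier at B3LYP/def2-SVP: in eight of ten or more of these steps the sum lay within 1.2 kcal/mol of the barrier at B3LYP-D3(BJ)/def2-SVP; on a next step of the class allow for as much. On this step itself 17.0 kcal/mol with the median added gives 16.1 kcal/mol, 1.3 kcal/mol from the 17.4 kcal/mol at B3LYP-D3(BJ)/def2-SVP: outside that allowance; taken as it is, the barrier at B3LYP/def2-SVP misses that at B3LYP-D3(BJ)/def2-SVP by 0.4 kcal/mol; this step is one of the 96 steps counted.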